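Which bonds have to be made and broken in `CN(C)[C:6](=[CH2:3])[O:8][CH2:7]/[CH:2]=[CH:4]/OC(F)(F)F>>CN(C)[C:6]([CH2:3][C@H:4](OC(F)(F)F)[CH:2]=[CH2:7])=[O:8]`? Read the labels on both sides and you see that C3-C4 is the new bond and O8-C7 is lost. Is that all? No, so look at the double bonds as well. The reactant has two carbon-carbon double bonds, C3-C6 and C2-C4. The product has a carbonyl, C6-O8, and a terminal alkene, C7-C2. So C3-C6 drops to a single bond, C2-C4 drops to a single bond, C6-O8 rises to a double bond and C7-C2 rises to a double bond.

Now walk along the reactant atom by atom. C3 is a methylene end. C6 carries the dimethylamino nitrogen and O8. O8 is joined to the methylene carbon C7, C7 to C2, and C2 to C4, which bears a hydrogen and the trifluoromethoxy group. That gives you a chain of six atoms: C3, C6, O8, C7, C2, C4. Where do the changes fall on it? The new bond joins the two ends of the chain, and the bond that breaks stands in its middle. Each of the other four bonds of the chain changes its order.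

What do you hold in the product? C6 is the carbon of the dimethylamide group, with O8 as its oxygen. C3 is a methylene between C6 and C4. C4 bears a hydrogen, the trifluoromethoxy group, C3 and C2, four different groups, so it is a stereocentre as drawn. C2 and C7 make up a vinyl group. And the nitrogen and the trifluoromethoxy group? No bond of theirs changes. At the transition state the reacting atoms form a ring of six atoms, in a boat shape.

How high is the pass to that saddle point? Energies are electronic, at B3LYP-D3(BJ)/def2-SVP; the barrier is counted from the minimum at the reactant end of the path; each number in a solvent rests on single points at the gas-phase geometries and is set against the gas phase; 0.5 kcal/mol or less counts as about the same. The calculation finds a barrier of 20.7 kcal/mol in the gas phase for this rearrangement. With the conductor-like model, acetonitrile lowers the barrier by 0.2 kcal/mol; toluene lowers it by 0.1 kcal/mol: both count as about the same as in the gas phase. With SMD, acetonitrile lowers the barrier by 0.2 kcal/mol; toluene lowers it by 0.5 kcal/mol: both count as about the same as in the gas phase. For each solvent the two continuum models, the conductor-like one and SMD, give barriers within 0.5 kcal/mol of each other. The charges are IAO charges. The labelled atoms are the chain as drawn, C3, C6, O8, C7, C2 and C4: at them C3-C4 forms, O8-C7 breaks, C6-O8 and C7-C2 rise to double bonds, and C3-C6 and C2-C4 drop to single bonds. Signs aside, the labelled atoms bear 0.25 e more charge at the transition state than at the reactant end of the path. Of every 100 steps computed alike whose labelled atoms bear over 0.10 e more charge, signs aside, at the transition state, acetonitrile in the conductor-like model lowers the barrier in 64, leaves it about the same in 20 and raises it in 16: this step is one of the 20 with about the same barrier; in SMD acetonitrile leaves this step's barrier about the same.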